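In `O=C[C@H]1[C@H](C(F)(F)F)[C@@H:7]2[CH:8]=[CH:6][C@H:2]1[N:5]=[N:3]2>>O=C[C@H]1[C@H](C(F)(F)F)[CH:7]=[CH:8][CH:6]=[CH:2]1.[N:5]#[N:3]`, C2 and C7 each carry one hydrogen; C2 stands next to the ring carbon bearing the formyl group, and C7 stands next to the ring carbon bearing the trifluoromethyl group. The step drawn here, read from left to right, is a retro-Diels-Alder loss of dinitrogen from the bicyclic adduct of an azine and an alkene. The reactant, `O=C[C@H]1[C@H](C(F)(F)F)[C@@H:7]2[CH:8]=[CH:6][C@H:2]1[N:5]=[N:3]2`, is a bicycle with C2 and C7 as its bridgeheads. Besides the neighbours already named, C2 is bonded to N5 and C6, and C7 is bonded to N3 and C8. N5 and N3 share a double bond, and so do C6 and C8, each of which carries one hydrogen. The product side holds two molecules. One is `O=C[C@@H]1[CH:2]=[CH:6][CH:8]=[CH:7][C@H]1C(F)(F)F`, a cyclohexadiene: a single six-membered carbon ring with the formyl and trifluoromethyl groups on adjacent ring carbons. The other is dinitrogen, `[N:5]#[N:3]`, made up of N5 and N3. C2-N5 breaks, and N3-C7 breaks. No pair of atoms that is unbonded in the reactant is bonded on the product side. C2-C6 rises to a double bond, C7-C8 rises to a double bond, and C8-C6 drops to a single bond. N5-N3 is a triple bond in dinitrogen. The comparison is of electronic energies in the gas phase; a reaction energy is the difference between the separate, relaxed molecules of the two sides; only the level of the energy changes: the geometries are those of B3LYP-D3(BJ)/def2-SVP. From B3LYP-D3(BJ)/def2-SVP to B3LYP-D3(BJ)/def2-TZVP this step's reaction energy goes from -35.9 kcal/mol to -42.5 kcal/mol: a shift of -6.6 kcal/mol. In this class, with 538 steps counted, the shift has a median of -5.9 kcal/mol, eight of ten from -6.4 kcal/mol to -5.3 kcal/mol; this step is among those counted and lies under that span. Given a further step of the class, take 5.9 kcal/mol off its reaction energy at B3LYP-D3(BJ)/def2-SVP to estimate the one at B3LYP-D3(BJ)/def2-TZVP, with a margin of 0.6 kcal/mol, as far as that span reaches from the median; it is the shift's spread that the margin measures: how near either level comes to the true value is another matter. For this step the rule yields -35.9 kcal/mol less 5.9 kcal/mol, that is -41.8 kcal/mol; the calculation at B3LYP-D3(BJ)/def2-TZVP has -42.5 kcal/mol; the difference, 0.7 kcal/mol, is outside the margin.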